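`C1CC1[N+:1](=[CH2:3])[O-:4].c1coc([C:5]#[N:9])n1>>c1coc([C:5]2=[N:9][CH2:3][N:1](C3CC3)[O:4]2)n1`

`C1CC1[N+:1](=[CH2:3])[O-:4].C1COC([C:5]#[N:9])O1>>C1COC([C:5]2=[N:9][CH2:3][N:1](C3CC3)[O:4]2)O1`

Taken from left to right as drawn, each of the two reactions is a 1,3-dipolar cycloaddition of a nitrone to a cyano group.

The oxazol-2-yl member and the 1,3-dioxolan-2-yl member share one partner on the left-hand side: the nitrone with a cyclopropyl ring on N1, a methylene carbon C3 doubly bonded to N1, and O4 bearing a negative charge opposite the positive charge on N1. The second partner in each carries a cyano group, C5 triply bonded to N9. The right-hand side of each holds one neutral molecule containing a five-membered ring of O4, N1, C3, N9 and C5. Two bonds are new in that ring: C3-N9 and O4-C5. C3-N1 drops to a single bond, and N9-C5 drops to a double bond. The one group that differs is the substituent on C5. In the oxazol-2-yl member it is a ring of three carbons, one nitrogen and one oxygen, joined through the carbon between its nitrogen and its oxygen. In the 1,3-dioxolan-2-yl member it is a saturated ring of three carbons and two oxygens, joined through the carbon between the two oxygens. On both sides of each reaction this group stands directly on C5, an atom whose bonds change.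

Both reaction energies are defined alike: the difference between the separate, relaxed molecules of the two sides, with the left-hand side subtracted; structures are not part of the comparison: reactants and products are the gas-phase ones in both media; neither the kind of energy nor the level changes: each number is an electronic reaction energy at B3LYP-D3(BJ)/def2-SVP; lower means further towards the negative; at 1.0 kcal/mol or less apart, two reaction energies are too close to call.

For the reaction energy in the gas phase the calculation returns -28.8 kcal/mol for the oxazol-2-yl member and -29.7 kcal/mol for the 1,3-dioxolan-2-yl member; the two differ by 0.9 kcal/mol: too close to call.

The oxazol-2-yl member's reaction energy in a conductor-like polarizable continuum model of acetonitrile amounts to -25.8 kcal/mol, the 1,3-dioxolan-2-yl member's to -23.9 kcal/mol; the difference comes to 1.9 kcal/mol, and the lower value belongs to the oxazol-2-yl member.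

On paper, the 1,3-dioxolan-2-yl member's reaction forwards and the oxazol-2-yl member's backwards add up to an exchange, whose energy is the 1,3-dioxolan-2-yl member's reaction energy less the oxazol-2-yl member's.

As the medium changes, the oxazol-2-yl member's reaction energy shifts by +3.0 kcal/mol, the 1,3-dioxolan-2-yl member's by +5.8 kcal/mol; the difference between the two changes by 2.8 kcal/mol, from -0.9 kcal/mol to +1.9 kcal/mol.

From 43 reactions of this class 48 pairs were formed and counted: a reaction energy shifts by 5.1 kcal/mol in the median, a difference by 0.7 kcal/mol (sizes only); eight in ten differences change by 2.6 kcal/mol at most; a lower member is named in the gas phase in 27 pairs; in the conductor-like model of acetonitrile that member stays lower in 25, gives way in 2, and the call is too close in none; this pair is one of the pairs counted for the class.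

If a pair is a new one of this class, the difference in the gas phase serves as the estimate in the conductor-like model of acetonitrile, to within 2.6 kcal/mol eight times out of ten; the ranking is kept in 25 of 27 ranked pairs; a difference changes by 0.7 kcal/mol in the median, a reaction energy on its own shifts by 5.1 kcal/mol: at least twice as much; what is measured is the change of medium, not the error of the continuum model.

This pair's own difference changes by 2.8 kcal/mol between the two settings, outside the rule's 2.6 kcal/mol; no ranking can be given in the gas phase; in the conductor-like model of acetonitrile the oxazol-2-yl member is the lower.

How often such an estimate holds was counted on some computed cases of the class; for further cases it may hold less often.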